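Bonds to track in `O=[C:6]1[C@@H:3]2C[C@H](c3ncco3)[C@@H:7]([CH:1]=[CH:8]2)[O:5]1>>O=[C:6]=[O:5].c1coc([C@H]2C[CH:3]=[CH:8][CH:1]=[CH:7]2)n1`: C3-C6 and C7-O5. As drawn, from left to right, this step is a retro-Diels-Alder loss of carbon dioxide from the bicyclic adduct of a 2-pyrone and an alkene. The reactant `O=[C:6]1[O:5][C@@H:7]2[CH:1]=[CH:8][C@H:3]1C[C@@H]2c1ncco1` is a bridged lactone with C3 and C7 as bridgeheads, joined by three two-atom bridges. One bridge is C6 and O5: C6 is the carbonyl carbon, bonded to C3, and O5 is the ring oxygen, bonded to C7. Another is the alkene, with C8 bonded to C3 and C1 bonded to C7. The remaining bridge is a methylene on C3 and, on C7, a ring carbon carrying an oxazole, attached through the oxazole carbon between nitrogen and oxygen. C3 and C7 each carry one hydrogen. C3-C6 and C7-O5 break, and C6 leaves with both its oxygens as `O=[C:6]=[O:5]`, where O5-C6 rises to a double bond. In the remaining ring, C3-C8 rises to a double bond, C1-C7 rises to a double bond, and C8-C1 drops to a single bond. The product ring `[CH:8]1=[CH:3]C[C@H](c2ncco2)[CH:7]=[CH:1]1` is a six-membered carbocycle whose diene spans C3, C8, C1 and C7. Nothing was optimised in a solvent model: the gas-phase geometries are kept, and the energy in such a model is computed on them as they are; the zero of every barrier is the reactant at its lowest located minimum; one level serves throughout, B3LYP-D3(BJ)/def2-SVP, and the energies are electronic. For this step a barrier of 32.9 kcal/mol in the gas phase stands beside one of 31.9 kcal/mol in a conductor-like polarizable continuum model of toluene: the change of medium shifts the barrier by -1.0 kcal/mol. Taking the 400 counted steps of the class together, the median of the shifts is -0.9 kcal/mol, and -1.2 kcal/mol to -0.3 kcal/mol is the span of eight in ten; this step, itself counted, lies within that span. With a further step of the class in view, the class's rule gives that step's barrier in the conductor-like model of toluene as the one in the gas phase less 0.9 kcal/mol; the margin that goes with the estimate is 0.6 kcal/mol, the farthest that the span runs from its median; no error of a continuum model is in that margin, only the spread of the shift; the margin of this class is larger than half of its median shift (0.6 kcal/mol against 0.9 kcal/mol): in eight of ten counted steps the barrier shifts the same way, by -1.2 kcal/mol at one end and -0.3 kcal/mol at the other. On the present step 32.9 kcal/mol less 0.9 kcal/mol comes out at 32.0 kcal/mol, and the calculation in the conductor-like model of toluene has 31.9 kcal/mol, a distance of 0.1 kcal/mol, inside the margin; with nothing taken off the gap would be 1.0 kcal/mol. On the same geometries the more reliable ωB97M-V/def2-TZVP gives this step a gas-phase barrier of 39.9 kcal/mol.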